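Start with the groups on the reacting atoms in `N#C[C:8]1=[CH:1]CCC1=O.C[C:3](=[O:5])[O:6][OH:2]>>N#C[C@:8]12C(=O)CC[C@H:1]1[O:2]2.C[C:3]([OH:5])=[O:6]`. C8 carries the cyano group and is bonded to the ketone carbon of the five-membered ring. C1, the other alkene carbon, carries one hydrogen and is bonded to a ring methylene. Now turn to the peracid. O2 carries H2 and is bonded to O6, and O6 is bonded to C3, which also holds O5 as its carbonyl oxygen.

As drawn, from left to right, this step is an epoxidation of an alkene by a peracid (the Prilezhaev reaction).

What has to change, then? You can read it off the drawing: C8-O2, C1-O2 and H2-O5 form, while O2-H2 and O2-O6 break.

How hard should this step be? The forecaster reasoned that the transferred oxygen would seek electrons from the double bond. It thought that the ketone and the cyano group would leave the alkene little to offer. It concluded that the barrier would stand above that of a simple alkene.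

And the energy of the whole step? The forecaster argued that a weak oxygen-oxygen bond and a carbon-carbon pi bond would be exchanged for two carbon-oxygen bonds. It expected a strongly exothermic step. It also judged that the lost conjugation and the fused epoxide would temper that release.

So how high is the barrier? Before any number, you need the convention: barriers are counted from the separated molecules; unless something else is named they are given in electronic energy, in the gas phase, at ωB97M-V/def2-TZVP//B3LYP-D3(BJ)/def2-SVP. The calculation gives a 29.0 kcal/mol barrier in electronic energy above the separated molecules at ωB97M-V/def2-TZVP//B3LYP-D3(BJ)/def2-SVP in the gas phase.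

The blind forecast of 25.0 kcal/mol for the barrier in electronic energy above the separated molecules at ωB97M-V/def2-TZVP//B3LYP-D3(BJ)/def2-SVP in the gas phase lies 4.0 kcal/mol under the calculated value.

Is that the only number for this saddle point? Look at what other levels give: keeping the structures of the saddle point and of the minima on both sides as B3LYP-D3(BJ)/def2-SVP gave them, the barrier in electronic energy above the separated molecules in the gas phase is 15.1 kcal/mol at B3LYP-D3(BJ)/def2-SVP, 18.3 kcal/mol at B3LYP-D3(BJ)/def2-TZVP, 29.5 kcal/mol at M06-2X/6-311+G(d,p), 26.0 kcal/mol at ωB97X-D/def2-SVP and 29.0 kcal/mol at ωB97M-V/def2-TZVP.

What does each level do, set beside the one that supplied the geometry? Set against B3LYP-D3(BJ)/def2-SVP, B3LYP-D3(BJ)/def2-TZVP//B3LYP-D3(BJ)/def2-SVP raises the barrier, counted from the separated molecules, by 3.3 kcal/mol, both in electronic energy in the gas phase. Next, set against B3LYP-D3(BJ)/def2-SVP, ωB97X-D/def2-SVP//B3LYP-D3(BJ)/def2-SVP raises the barrier, counted from the separated molecules, by 10.9 kcal/mol, both in electronic energy in the gas phase. The third comparison is this: set against B3LYP-D3(BJ)/def2-SVP, M06-2X/6-311+G(d,p)//B3LYP-D3(BJ)/def2-SVP raises the barrier, counted from the separated molecules, by 14.4 kcal/mol, both in electronic energy in the gas phase.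

What about a surrounding medium? Take acetonitrile first: going from the gas phase to a conductor-like polarizable continuum model of acetonitrile at B3LYP-D3(BJ)/def2-SVP, in electronic energy, raises the barrier, counted from the separated molecules, by 1.9 kcal/mol. The second model of that solvent adds its own figure: going from the gas phase to the SMD (solvation model based on density) continuum model of acetonitrile at B3LYP-D3(BJ)/def2-SVP, in electronic energy, raises the barrier, counted from the separated molecules, by 2.6 kcal/mol. Toluene comes next: going from the gas phase to a conductor-like polarizable continuum model of toluene at B3LYP-D3(BJ)/def2-SVP, in electronic energy, moves the barrier, counted from the separated molecules, by 1.0 kcal/mol, which counts as about the same. Its second model completes the set: going from the gas phase to the SMD (solvation model based on density) continuum model of toluene at B3LYP-D3(BJ)/def2-SVP, in electronic energy, raises the barrier, counted from the separated molecules, by 1.9 kcal/mol.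

Where does the step lead? The step has a -46.0 kcal/mol reaction energy in electronic energy between the minima at the two ends of the path at ωB97M-V/def2-TZVP//B3LYP-D3(BJ)/def2-SVP in the gas phase. The calculation also holds a -44.9 kcal/mol reaction energy in electronic energy between the minima at the two ends of the path at B3LYP-D3(BJ)/def2-SVP in the gas phase. The step further shows a -41.5 kcal/mol reaction energy in electronic energy between the separate, relaxed molecules of the two sides at ωB97M-V/def2-TZVP//B3LYP-D3(BJ)/def2-SVP in the gas phase.

On the energy of the whole step, the blind forecast of -50.0 kcal/mol for the reaction energy in electronic energy between the separate, relaxed molecules of the two sides at ωB97M-V/def2-TZVP//B3LYP-D3(BJ)/def2-SVP in the gas phase lies 8.5 kcal/mol under the calculated value.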